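The forecaster could see the two drawn reactants, the drawn product and the bonds that change; no energy, no length and no bond order of the calculation was before it. The reaction is `C[N:4]=[CH2:2].C[C:9](=O)[NH2:8]>>C[N:4]([CH2:2][C:9](C)=O)[NH2:8]`. In the naming used below, partner A is `C[C:9]([NH2:8])=O`, which bears N8 and C9, and partner B is `[CH2:2]=[N:4]C`, which bears C2 and N4. Read off the drawings, C2-C9 forms and N4-N8 forms, while C9-N8 breaks, and C2-N4 drops to a single bond. The atoms C2, C9, N8 and N4 are thus joined in a closed loop while the bonds are exchanged, and the reacting atoms form a ring of four atoms at the transition state. In the product the acetyl group hangs on the methylene carbon C2, and the amino group N8 sits on N4, which keeps its methyl group.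

From this the forecaster reasoned that an exchange of bonds through so small a ring would offer poor orbital overlap, and that its barrier should lie above that of an ordinary addition to a carbonyl group. The forecaster argued that the amide bond to be broken is strengthened by conjugation with the carbonyl oxygen, and that this stabilisation would be given up along the way. The bond between the two nitrogen atoms was thought to be intrinsically weak. The forecaster judged that the product would get no help from conjugation, since the ketone would be separated from both nitrogen atoms by the methylene group. The two methyl groups were expected to change little. The forecaster concluded that strong bonds would be traded for weaker ones, so that the step should cost energy overall. By the usual relation between such a cost and the geometry of the saddle point, it reasoned that the transition state would lie late, with both new bonds expected to be substantially made though still stretched beyond finished single bonds.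

The geometry comes next. For the new carbon-carbon contact the optimised saddle point has a C2-C9 distance of 1.79 Å at the transition state, against a C2-C9 distance of 1.53 Å at the product end of the path. The blind forecast of 1.95 Å for C2-C9 at the transition state was 0.16 Å too long. The two nitrogen atoms stand at an N4-N8 distance of 1.91 Å, and the finished bond has an N4-N8 distance of 1.42 Å at the product end of the path. On this second contact, the blind forecast of 1.75 Å for N4-N8 at the transition state was 0.16 Å too short. The amide bond starts from a C9-N8 distance of 1.37 Å at the reactant end of the path and shows a C9-N8 distance of 1.58 Å at the transition state.

How far each bond has come is a question of bond orders, and here by bond order is meant the Wiberg bond order in the IAO basis, by charge the IAO charge, at B3LYP-D3(BJ)/def2-SVP. In the calculation, C2-C9 stands at 62% of its change in bond order at the transition state, N4-N8 stands at 50% of its change in bond order and C9-N8 stands at 36% of its change in bond order. Over the ring as a whole, the three forming and breaking bonds have made 49% of their change in bond order on average, and the same analysis yields a synchronicity of 0.86 at the transition state. As to the place of the saddle point on the path, the blind forecast that the transition state would be late does not hold: this is a central transition state. On the sequence of the two bonds at C9, along the path C2-C9 changes before C9-N8, and the path runs in one stage.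

The remaining question is the height of the saddle point. For what follows, energies are given in electronic energy at ωB97M-V/def2-TZVP//B3LYP-D3(BJ)/def2-SVP in the gas phase, unless something else is named, and a barrier is counted from the separated molecules. A first view splits the climb between the two molecules: the 39.7 kcal/mol of electronic energy to distort partner A, the 24.7 kcal/mol of electronic energy to distort partner B and the electronic interaction energy of 9.9 kcal/mol between them add up to the barrier of 74.3 kcal/mol in electronic energy above the separated molecules at B3LYP-D3(BJ)/def2-SVP in the gas phase. Between the partners, the electronic distortion energy of partner A at B3LYP-D3(BJ)/def2-SVP in the gas phase, 39.7 kcal/mol, is larger than that of partner B, 24.7 kcal/mol. With the larger basis a second functional gives a barrier of 81.7 kcal/mol in electronic energy above the separated molecules at M06-2X/def2-TZVP//B3LYP-D3(BJ)/def2-SVP in the gas phase. The reference value is a barrier of 80.4 kcal/mol in electronic energy above the separated molecules at ωB97M-V/def2-TZVP//B3LYP-D3(BJ)/def2-SVP in the gas phase. Against this number, the blind forecast of 58.0 kcal/mol for the barrier in electronic energy above the separated molecules at ωB97M-V/def2-TZVP//B3LYP-D3(BJ)/def2-SVP in the gas phase was 22.4 kcal/mol too low.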